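`[CH:8]#[N+:3][O-:1].COC(=O)[C:6](OC(C)=O)=[CH2:5]`

Start with the ring. At the saddle point the reacting atoms O1, N3, C8, C5 and C6 form a ring of five atoms, with the methyl ester's carbonyl group s-cis to the C5-C6 double bond. I write the step down to keep the labels straight: `[CH:8]#[N+:3][O-:1].COC(=O)[C:6](OC(C)=O)=[CH2:5]>>COC(=O)[C@@:6]1(OC(C)=O)[O:1][N:3]=[CH:8][CH2:5]1`.

One partner is `[CH:8]#[N+:3][O-:1]`. It is a chain of three heavy atoms. C8 carries a hydrogen, N3 a formal positive charge, O1 a formal negative charge. The other partner is `COC(=O)[C:6](OC(C)=O)=[CH2:5]`. C5 is its methylene end. C6 bears both the methyl ester group and the acetoxy group.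

Now the bonds. C8-C5 forms. O1-C6 forms. Those two close the cycle. C5-C6 drops to a single bond. C8-N3, drawn triple in the reactant, is drawn double in `COC(=O)[C@@:6]1(OC(C)=O)[O:1][N:3]=[CH:8][CH2:5]1`. So the oxygen end goes to the carbon with two substituents, and the carbon end goes to the methylene. C6 becomes a stereocentre with four different neighbours. That much the drawings tell me.

Next I need an energy, and an energy needs a convention. I fix it now: unless something else is named, an energy here is an electronic energy at B3LYP-D3(BJ)/def2-SVP in the gas phase, and a barrier is counted from the separated molecules.

How high is the saddle point above the two molecules? On the geometry's own level the calculation gives a barrier of 6.9 kcal/mol in electronic energy above the separated molecules at B3LYP-D3(BJ)/def2-SVP in the gas phase. What does ring closure release? I note a reaction energy of -45.4 kcal/mol in electronic energy between the separate, relaxed molecules of the two sides at B3LYP-D3(BJ)/def2-SVP in the gas phase.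

The geometries stay as they are from here on. Every further level is a single point on them. What does each one say of this saddle point? I go by name.

I keep the basis set and take away the correction term. This yields a barrier of 12.8 kcal/mol in electronic energy above the separated molecules at B3LYP/def2-SVP//B3LYP-D3(BJ)/def2-SVP in the gas phase. As for the shift, in electronic energy in the gas phase, the change from B3LYP-D3(BJ)/def2-SVP to B3LYP/def2-SVP//B3LYP-D3(BJ)/def2-SVP raises the barrier, counted from the separated molecules, by 6.0 kcal/mol. The reaction energy comes with it: a reaction energy of -40.0 kcal/mol in electronic energy between the separate, relaxed molecules of the two sides at B3LYP/def2-SVP//B3LYP-D3(BJ)/def2-SVP in the gas phase.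

Then the other small basis set. Here I find a barrier of 11.3 kcal/mol in electronic energy above the separated molecules at B3LYP/6-31G(d)//B3LYP-D3(BJ)/def2-SVP in the gas phase. Against my starting value, in electronic energy in the gas phase, the change from B3LYP-D3(BJ)/def2-SVP to B3LYP/6-31G(d)//B3LYP-D3(BJ)/def2-SVP raises the barrier, counted from the separated molecules, by 4.5 kcal/mol.

Next name on my list. I get a barrier of 10.2 kcal/mol in electronic energy above the separated molecules at M06-2X/6-31G(d)//B3LYP-D3(BJ)/def2-SVP in the gas phase. Set beside the geometry's own level, in electronic energy in the gas phase, the change from B3LYP-D3(BJ)/def2-SVP to M06-2X/6-31G(d)//B3LYP-D3(BJ)/def2-SVP raises the barrier, counted from the separated molecules, by 3.3 kcal/mol.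

Same name, now with the triple-zeta basis set. On the same geometries I obtain a barrier of 14.2 kcal/mol in electronic energy above the separated molecules at M06-2X/def2-TZVP//B3LYP-D3(BJ)/def2-SVP in the gas phase. For the barrier, in electronic energy in the gas phase, the change from B3LYP-D3(BJ)/def2-SVP to M06-2X/def2-TZVP//B3LYP-D3(BJ)/def2-SVP raises the barrier, counted from the separated molecules, by 7.3 kcal/mol.

One level is left. It returns a barrier of 6.9 kcal/mol in electronic energy above the separated molecules at PBE0-D3(BJ)/def2-SVP//B3LYP-D3(BJ)/def2-SVP in the gas phase. And its shift: in electronic energy in the gas phase, the change from B3LYP-D3(BJ)/def2-SVP to PBE0-D3(BJ)/def2-SVP//B3LYP-D3(BJ)/def2-SVP moves the barrier, counted from the separated molecules, by 0.0 kcal/mol, which counts as about the same. Outside that comparison, ωB97M-V/def2-TZVP, which benchmarks usually find more accurate, gives this step a reaction energy of -52.7 kcal/mol on the same geometries. ωB97M-V/def2-TZVP also gives this step a barrier of 12.5 kcal/mol, though there it is not clearly the better level.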